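`Fc1cc(F)cc([CH2:5][OH:6])c1.C[N:8]=[CH2:7]>>Fc1cc(F)cc([CH:5]=[O:6])c1.C[NH:8][CH3:7]`

`c1coc([CH2:5][OH:6])n1.C[N:8]=[CH2:7]>>c1coc([CH:5]=[O:6])n1.C[NH:8][CH3:7]`

The two reactions shown share their class: either one, taken from left to right as drawn, is an uncatalysed transfer of two hydrogens from an alcohol to an imine.

Same in the 3,5-difluorophenyl member and the oxazol-2-yl member: the imine on the left-hand side, with C7 double-bonded to N8 and a methyl group on N8, and the alcohol carbon C5, which carries H5 and O6, with H6 on O6. On the right-hand side of each stand an aldehyde and the secondary amine `C[NH:8][CH3:7]`. New on the right: H5-C7 forms and H6-N8 forms. Gone from the left: H5-C5 breaks and O6-H6 breaks. C5-O6 rises to a double bond, and C7-N8 drops to a single bond. The one group that changes is the ring on C5. In the 3,5-difluorophenyl member it is a six-membered carbon ring with two fluorines. In the oxazol-2-yl member it is a five-membered ring, bonded to C5 through the ring carbon between its oxygen and its nitrogen. On both sides the group sits directly on C5, one of the atoms whose bonds change: on the alcohol carbon on the left, on the aldehyde carbon on the right. The fluorines of the one ring and the oxygen and nitrogen of the other stand further off.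

Structures are not part of the comparison: reactants and products are those optimised at B3LYP-D3(BJ)/def2-SVP for both levels; the reaction energies compared are electronic ones, for the gas phase; a difference of 1.0 kcal/mol or less is too close to call; above that, the lower reaction energy is the more negative or less positive one; one definition serves both members: right-hand side less left-hand side, taken between the separate, relaxed molecules of the two sides.

The 3,5-difluorophenyl member's reaction energy at B3LYP/def2-SVP amounts to -11.8 kcal/mol, the oxazol-2-yl member's to -8.0 kcal/mol: the 3,5-difluorophenyl member is lower in reaction energy by 3.8 kcal/mol.

At B3LYP-D3(BJ)/def2-SVP the 3,5-difluorophenyl member shows a reaction energy of -11.6 kcal/mol, the oxazol-2-yl member one of -7.8 kcal/mol; the two differ by 3.8 kcal/mol, with the 3,5-difluorophenyl member the lower.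

Subtracting the 3,5-difluorophenyl member's reaction energy from the oxazol-2-yl member's gives the energy of a formal exchange: the oxazol-2-yl member's reaction forwards, the 3,5-difluorophenyl member's backwards.

The 3,5-difluorophenyl member's reaction energy shifts by +0.2 kcal/mol between B3LYP/def2-SVP and B3LYP-D3(BJ)/def2-SVP; the oxazol-2-yl member's shifts by +0.2 kcal/mol; the difference is +3.8 kcal/mol both times: unchanged to the tenth.

Within the class (166 counted pairs from 154 reactions), by size, reaction energies shift by 0.5 kcal/mol in the median and differences change by 0.2 kcal/mol; eight in ten differences change by no more than 0.6 kcal/mol; for the 115 pairs that can be ranked at B3LYP/def2-SVP, the ranking at B3LYP-D3(BJ)/def2-SVP is the same in 107, reversed in none and too close to call in 8; this pair was itself counted.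

For a pair of the class that was not counted, no correction is applied: the difference at B3LYP/def2-SVP is taken over at B3LYP-D3(BJ)/def2-SVP, and eight times out of ten that misses by 0.6 kcal/mol or less; the lower member stays the lower in 107 of 115 pairs that can be ranked; single reaction energies are shifted at least twice as much, 0.5 kcal/mol against 0.2 kcal/mol in the median; agreement between the two settings is counted; the accuracy of either level is a separate matter.

In this pair the difference is the same to the tenth at both settings, within the rule's 0.6 kcal/mol; and the 3,5-difluorophenyl member keeps the lower reaction energy from B3LYP/def2-SVP to B3LYP-D3(BJ)/def2-SVP.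

How often such an estimate holds was counted on some computed cases of the class; for further cases it may hold less often.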